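Look at the groups on the reacting atoms in `C[C:4]#[N+:3][C-:7](c1cccc(F)c1)[CH:6]=[CH2:9]>>C[C:4]1=[N:3][C:7](c2cccc(F)c2)=[CH:6][CH2:9]1`. The step drawn here, read from left to right, is a 1,5-electrocyclisation of a C-vinyl nitrile ylide. What do you see on the left? Start with C4: it carries a methyl group, and it is joined to N3 by a drawn triple bond. N3 bears the formal positive charge and has one further neighbour, C7. And C7? It bears the formal negative charge and carries two groups: a phenyl ring with a fluorine meta to the point of attachment, and a vinyl group. That vinyl group is made of C6 and C9, joined by a double bond; C6 has one hydrogen, and C9, the methylene end, has two. You are looking at five atoms in an open row: C4, N3, C7, C6, C9.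

Which atoms have to meet? Read the two ends of that row, C4 and C9. The one bond that forms is C4-C9. What else must change on the way to the right-hand side? C6-C9 drops to a single bond. C7-C6 rises to a double bond. C4-N3, drawn triple on the left, is drawn double on the right. Nothing leaves the molecule, and no hydrogen changes its atom.

What is new in the product, `C[C:4]1=[N:3][C:7](c2cccc(F)c2)=[CH:6][CH2:9]1`? It has a ring of five atoms, closed by C4-C9, with N3 as its one nitrogen, and both formal charges are gone. C4 keeps its methyl group, C7 keeps its fluorophenyl ring, and C9 is now a ring methylene bonded to C4 and C6.

Electronic energies in the gas phase, barriers from the reactant at its lowest located minimum; both levels on geometries from B3LYP-D3(BJ)/def2-SVP. This step's barrier reads 11.7 kcal/mol at M06-2X/def2-TZVP and 9.0 kcal/mol at ωB97M-V/def2-TZVP, a move by -2.7 kcal/mol. For that change the class's median is -2.8 kcal/mol over 66 steps computed alike; eight of ten lie between -3.2 kcal/mol and -2.6 kcal/mol; this step lies inside that span. A next step of this class computed alike: its barrier at M06-2X/def2-TZVP plus the class's median, give or take 0.4 kcal/mol, is what to expect at ωB97M-V/def2-TZVP: it held in eight of ten or more of these steps. For this step the sum is 8.9 kcal/mol and the barrier at ωB97M-V/def2-TZVP 9.0 kcal/mol: 0.1 kcal/mol apart, within the allowance; with nothing added the two barriers lie 2.7 kcal/mol apart; this step is one of the 66 steps counted.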